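A: Two bonds have to be made in `CO/[CH:4]=[CH:2]/CCC/[CH:1]=[CH:9]/[CH:7]=[CH:6]/F>>CO[C@H:4]1[C@@H:2]2CCC[C@H:1]2[CH:9]=[CH:7][C@H:6]1F`: C1-C2 and C6-C4. Nothing drawn has to break outright. C1-C9 drops to a single bond, C7-C6 drops to a single bond, C2-C4 drops to a single bond, and C9-C7 rises to a double bond.

B: What ties the two reacting ends to each other?

A: A chain of three methylene groups runs from C2 to C1, so C1-C2 closes a five-membered ring. C6-C4 closes a six-membered ring, with the methoxy group on C4 and the fluorine on C6.

B: What class of step are we looking at?

A: The step drawn here, read from left to right, is an intramolecular Diels-Alder reaction.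

B: Where was the saddle point found?

A: The saddle point and the minima on both sides were optimised at B3LYP-D3(BJ)/def2-SVP, and the ring fusion at the saddle point is trans. Every other level is a single point on those structures.

B: How high is the barrier at the geometry's own level, how far does the number differ at the other levels, and what happens to the reaction energy?

A: Unless the sentence names something else, read every energy as electronic energy at B3LYP-D3(BJ)/def2-SVP in the gas phase and every barrier as measured from the reactant at its lowest located minimum. The climb to the saddle point comes out as a barrier of 30.8 kcal/mol above the reactant at its lowest located minimum, in electronic energy at B3LYP-D3(BJ)/def2-SVP in the gas phase.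

B: Which number comes with the other basis set on the same functional?

A: That single point yields a barrier of 30.8 kcal/mol above the reactant at its lowest located minimum, in electronic energy at B3LYP-D3(BJ)/6-31G(d)//B3LYP-D3(BJ)/def2-SVP in the gas phase.

B: And the remaining levels?

A: Next comes a barrier of 30.7 kcal/mol above the reactant at its lowest located minimum, in electronic energy at PBE0-D3(BJ)/def2-TZVP//B3LYP-D3(BJ)/def2-SVP in the gas phase. Another single point brings a barrier of 35.6 kcal/mol above the reactant at its lowest located minimum, in electronic energy at M06-2X/def2-TZVP//B3LYP-D3(BJ)/def2-SVP in the gas phase. The series closes with a barrier of 36.4 kcal/mol above the reactant at its lowest located minimum, in electronic energy at ωB97X-D/6-311+G(d,p)//B3LYP-D3(BJ)/def2-SVP in the gas phase.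

B: Now the reaction energies, in the same order?

A: The level of the geometry assigns the step a -26.0 kcal/mol reaction energy between the reactant and the product, each at its lowest located minimum, in electronic energy at B3LYP-D3(BJ)/def2-SVP in the gas phase. The other basis set assigns it a -26.4 kcal/mol reaction energy between the reactant and the product, each at its lowest located minimum, in electronic energy at B3LYP-D3(BJ)/6-31G(d)//B3LYP-D3(BJ)/def2-SVP in the gas phase. Next is a -31.5 kcal/mol reaction energy between the reactant and the product, each at its lowest located minimum, in electronic energy at PBE0-D3(BJ)/def2-TZVP//B3LYP-D3(BJ)/def2-SVP in the gas phase. Then comes a -27.6 kcal/mol reaction energy between the reactant and the product, each at its lowest located minimum, in electronic energy at M06-2X/def2-TZVP//B3LYP-D3(BJ)/def2-SVP in the gas phase. The series closes with a -30.6 kcal/mol reaction energy between the reactant and the product, each at its lowest located minimum, in electronic energy at ωB97X-D/6-311+G(d,p)//B3LYP-D3(BJ)/def2-SVP in the gas phase.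

B: Set each barrier beside the one at the geometry's own level, level by level. What does that give?

A: For the other basis set, set against B3LYP-D3(BJ)/def2-SVP, B3LYP-D3(BJ)/6-31G(d)//B3LYP-D3(BJ)/def2-SVP moves the barrier, counted from the reactant at its lowest located minimum, by 0.0 kcal/mol: the two values count as about the same; both barriers are in electronic energy in the gas phase. Turning to the next single point, set against B3LYP-D3(BJ)/def2-SVP, PBE0-D3(BJ)/def2-TZVP//B3LYP-D3(BJ)/def2-SVP moves the barrier, counted from the reactant at its lowest located minimum, by 0.1 kcal/mol: the two values count as about the same; both barriers are in electronic energy in the gas phase.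

B: And the last two?

A: Taking them in turn, set against B3LYP-D3(BJ)/def2-SVP, M06-2X/def2-TZVP//B3LYP-D3(BJ)/def2-SVP raises the barrier, counted from the reactant at its lowest located minimum, by 4.8 kcal/mol; both barriers are in electronic energy in the gas phase. To close the series, set against B3LYP-D3(BJ)/def2-SVP, ωB97X-D/6-311+G(d,p)//B3LYP-D3(BJ)/def2-SVP raises the barrier, counted from the reactant at its lowest located minimum, by 5.6 kcal/mol; both barriers are in electronic energy in the gas phase.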